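`N[C:5](=O)[N+:9]([O-:6])=[C:4](N)N`

Two bonds are at stake, C5-O6 to be made and C5-N9 to be broken, in `N[C:5](=O)[N+:9]([O-:6])=[C:4](N)N>>N[C:5](=O)[O:6][N:9]=[C:4](N)N`. What changes in this step is this: a carbon-oxygen bond forms and a carbon-nitrogen bond breaks; the class of this step holds steps that start from one molecule, taken from a public data set and computed anew, that share one pattern of such changes with it. The sorting looks at the changing bonds and at which of them share an atom, at nothing beyond in the molecule; the members hold up to 10 non-hydrogen atoms.

The reactant centres on N9, which carries a formal positive charge and has three neighbours: C5 and O6 by single bonds, C4 by a double bond. O6 has no other neighbour and carries the formal negative charge, so the molecule is neutral overall, with its two charges on adjacent atoms. C5 is a carbonyl carbon: besides N9 it bears a doubly bonded oxygen and an amino group, and together these make up a carbamoyl group on N9. C4 bears two amino groups. C5 and O6 are both bonded to N9, so the two atoms that have to join stand one atom apart. The product carries the carbamoyl group on oxygen. With the new C5-O6 bond, O6 bridges C5 and N9, and C5 bears O6 in the place of N9. N9 is left with two neighbours, O6 and C4, and both formal charges are gone.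

The two barriers are taken from the minimum at the reactant end of the path; one level serves throughout, B3LYP-D3(BJ)/def2-SVP, for geometries and harmonic frequencies too; free energies are for an ideal gas at 1 atm, 298.15 K; in this class one molecule passes through the saddle point. A free energy of activation holds more than the electronic barrier: the changes in zero-point energy and thermal enthalpy, and the entropy change times minus the temperature. In free energy the barrier of this step reads 40.4 kcal/mol, in electronic energy 41.7 kcal/mol: they differ by the correction, -1.3 kcal/mol. -0.2 kcal/mol is the entropy term by itself: translation and nearly all rotation of the single molecule carry through to the saddle point unchanged. Counted over 137 of the class's steps, the correction has a median of -2.3 kcal/mol; the middle four fifths reach from -3.4 kcal/mol to -0.6 kcal/mol; the step told here lies inside that range. The rule to carry over: electronic barrier less 2.3 kcal/mol gives the barrier in free energy, within 1.7 kcal/mol for at least four in five counted steps. Tried on this step: 41.7 kcal/mol with 2.3 kcal/mol taken off comes to 39.4 kcal/mol; the calculation gives 40.4 kcal/mol: 1.0 kcal/mol off, inside the margin.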